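Which groups sit on the reacting atoms of the step drawn as `C/[N:7]=[C:3](\c1ccc(-c2ccncc2)cc1)[N:9]=[N+:8]=[N-:4]>>C[n:7]1[c:3](-c2ccc(-c3ccncc3)cc2)[n:9][n:8][n:4]1`?

The step drawn here, read from left to right, is an azide-tetrazole ring closure.

C3 has three neighbours in the reactant: N7 through a double bond, N9 through a single bond, and a benzene ring. That benzene ring bears, at its para position, a pyridine ring joined through the carbon para to the pyridine nitrogen. N7 also bears a methyl group, and across the double bond N7-C3 that methyl group stands trans to N9. No bond of either ring and none of the methyl group is among those that change.

How are the three azide nitrogens joined? They form an open chain that starts at C3: N9 is doubly bonded to N8, and N8 is doubly bonded to N4. N8 carries a formal positive charge and N4 a formal negative charge. N4 is the end of the chain and has no other neighbour. N7 and N4 therefore lie at the two ends of a run of five atoms: N7, C3, N9, N8, N4.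

Which bonds change? N7-N4 forms and joins the two ends of that run. In the product, drawn with alternating bonds, C3-N9 rises to a double bond, and N7-C3 and N9-N8 each drop to a single bond.

What is new in the product? It holds a new five-membered ring of one carbon and four nitrogens. The formal charges of N8 and N4 are gone. N7 keeps its methyl group and now bears N4 as well, and C3 keeps its benzene ring.

Both barriers are electronic energies in the gas phase, counted from the reactant at its lowest located minimum, on geometries from B3LYP-D3(BJ)/def2-SVP. +0.9 kcal/mol: by so much this step's barrier moves from B3LYP-D3(BJ)/def2-SVP, 13.0 kcal/mol, to ωB97M-V/def2-TZVP, 13.9 kcal/mol. Its class, 355 steps computed alike, has a median of -0.4 kcal/mol for that change, with eight of ten from -1.0 kcal/mol to +0.8 kcal/mol: this step lies over the upper end of that span. Between B3LYP-D3(BJ)/def2-SVP and ωB97M-V/def2-TZVP the class's median move is small, -0.4 kcal/mol: on a next step of this class computed alike it is the allowance that counts: 1.2 kcal/mol around the barrier at B3LYP-D3(BJ)/def2-SVP with the median added, as in eight of ten or more of these steps. On this step itself 13.0 kcal/mol with the median added gives 12.6 kcal/mol, 1.3 kcal/mol from the 13.9 kcal/mol at ωB97M-V/def2-TZVP: outside that allowance.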